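`[CH2:8]=[CH2:1].NC(=O)[C:9](=O)[CH:7]=O`

The ring at the saddle point holds four reacting atoms, C1, C8, C7 and C9, and every bond that changes lies on it. The whole step: `[CH2:8]=[CH2:1].NC(=O)[C:9](=O)[CH:7]=O>>NC(=O)[C:9](=O)[CH2:1][CH2:8][CH:7]=O`. The alkene `[CH2:8]=[CH2:1]` brings C1 and C8, joined by a double bond. The other reactant, `NC(=O)[C:9](=O)[CH:7]=O`, brings C9, the ketone carbon next to the amide group, bonded to C7, the aldehyde carbon. Going through the step: C1-C9 forms, C8-C7 forms, C9-C7 breaks, and C1-C8 drops to a single bond. In the product `NC(=O)[C:9](=O)[CH2:1][CH2:8][CH:7]=O`, the two methylene carbons stand between C9 and C7.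

Geometries: the saddle point and the minima on both sides were optimised at B3LYP-D3(BJ)/def2-SVP. Each other level here is a single point on those geometries. Open questions for later me: how high is this saddle point? What does the barrier come to at B3LYP/def2-SVP, and what at M06-2X/def2-TZVP? How far does each of those numbers sit from the one at the geometry's own level, and in which direction?

The level is B3LYP-D3(BJ)/def2-SVP in the gas phase and the energies are given in electronic energy, unless something else is named; a barrier is counted from the separated molecules. For this step the calculation finds a barrier in electronic energy above the separated molecules at B3LYP-D3(BJ)/def2-SVP in the gas phase that comes to 40.3 kcal/mol. The first single point comes out with a barrier in electronic energy above the separated molecules at B3LYP/def2-SVP//B3LYP-D3(BJ)/def2-SVP in the gas phase that comes to 46.6 kcal/mol. The second, with another functional and another basis set, comes out with a barrier in electronic energy above the separated molecules at M06-2X/def2-TZVP//B3LYP-D3(BJ)/def2-SVP in the gas phase that comes to 42.6 kcal/mol.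

Now the shifts against the geometry's own level, in the same order. For the first single point, going from B3LYP-D3(BJ)/def2-SVP to B3LYP/def2-SVP//B3LYP-D3(BJ)/def2-SVP, in electronic energy in the gas phase, raises the barrier, counted from the separated molecules, by 6.3 kcal/mol. For the second, going from B3LYP-D3(BJ)/def2-SVP to M06-2X/def2-TZVP//B3LYP-D3(BJ)/def2-SVP, in electronic energy in the gas phase, raises the barrier, counted from the separated molecules, by 2.3 kcal/mol.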